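Student: When somebody quotes "the barrier" for this cycloaddition, which number is meant?

Tutor: Start with the drawing. The diene `C/[CH:3]=[CH:9]/[CH:7]=[CH:5]/OC` carries a methoxy group on C5 and a methyl group on C3. The partner `[CH2:1]=[CH:4]C#N` has a cyano group on C4, and C1 is a plain methylene end. C3-C1 forms and C5-C4 forms, and the product `CO[C@@H]1C=C[C@H](C)C[C@H]1C#N` is a cyclohexene with methoxy and cyano groups on neighbouring ring carbons. At the transition state the reacting atoms form a ring of six, in the exo shape.

A forecaster who saw the structures alone reasoned that the methoxy group pushes electrons into the diene while the cyano group was thought to pull them from the alkene. The forecaster judged this pairing well matched, so it expected a barrier somewhat below that of an unsubstituted diene with the same partner. For the reaction energy, the forecaster argued that two pi bonds are traded for two sigma bonds, and it expected a clear release of energy.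

Now a convention is needed: unless something else is named, an energy here is an electronic energy at ωB97M-V/def2-TZVP on geometries from B3LYP-D3(BJ)/def2-SVP in the gas phase, and a barrier is counted from the separated molecules. For the saddle point the calculation gives a 17.1 kcal/mol barrier in electronic energy above the separated molecules at ωB97M-V/def2-TZVP//B3LYP-D3(BJ)/def2-SVP in the gas phase. On that height, the blind forecast of 18.5 kcal/mol for the barrier in electronic energy above the separated molecules at ωB97M-V/def2-TZVP//B3LYP-D3(BJ)/def2-SVP in the gas phase lies 1.4 kcal/mol over the calculated value and counts as a hit. The whole step comes with a reaction energy of -42.4 kcal/mol in electronic energy between the separate, relaxed molecules of the two sides at ωB97M-V/def2-TZVP//B3LYP-D3(BJ)/def2-SVP in the gas phase. The blind forecast of -40.0 kcal/mol for the reaction energy in electronic energy between the separate, relaxed molecules of the two sides at ωB97M-V/def2-TZVP//B3LYP-D3(BJ)/def2-SVP in the gas phase lies 2.4 kcal/mol over the calculated value.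

The starting point of the count is the next thing to vary. The two partners can form a complex, and from there the climb is an 18.0 kcal/mol barrier in electronic energy above the complex of the two partners at ωB97M-V/def2-TZVP//B3LYP-D3(BJ)/def2-SVP in the gas phase. At the level of the geometries, counted from the complex of the two partners the barrier in electronic energy at B3LYP-D3(BJ)/def2-SVP in the gas phase is 2.4 kcal/mol higher than counted from the separated molecules. Keep basis-set superposition in mind: with a double-zeta basis, partners that sit close use each other's basis functions, so the complex and the saddle point both come out a few kcal/mol too low relative to the separated molecules.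

Then comes the level of theory: with the saddle point and the minima on both sides kept as optimised at B3LYP-D3(BJ)/def2-SVP, the barrier in electronic energy above the separated molecules in the gas phase comes to 10.2 kcal/mol at B3LYP-D3(BJ)/def2-SVP, 9.6 kcal/mol at B3LYP-D3(BJ)/6-31G(d), 15.5 kcal/mol at ωB97X-D/6-311+G(d,p), 14.0 kcal/mol at ωB97X-D/def2-SVP and 17.1 kcal/mol at ωB97M-V/def2-TZVP. Against the geometry's own level, in electronic energy in the gas phase, the change from B3LYP-D3(BJ)/def2-SVP to ωB97X-D/def2-SVP//B3LYP-D3(BJ)/def2-SVP raises the barrier, counted from the separated molecules, by 3.8 kcal/mol. With the other basis, in electronic energy in the gas phase, the change from B3LYP-D3(BJ)/def2-SVP to ωB97X-D/6-311+G(d,p)//B3LYP-D3(BJ)/def2-SVP raises the barrier, counted from the separated molecules, by 5.3 kcal/mol.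

The medium comes at the end. For one model of acetonitrile, going from the gas phase to the SMD (solvation model based on density) continuum model of acetonitrile at B3LYP-D3(BJ)/def2-SVP, in electronic energy, moves the barrier, counted from the separated molecules, by 0.4 kcal/mol, which counts as about the same. For toluene, going from the gas phase to the SMD (solvation model based on density) continuum model of toluene at B3LYP-D3(BJ)/def2-SVP, in electronic energy, moves the barrier, counted from the separated molecules, by 0.5 kcal/mol, which counts as about the same.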